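`Br[C:9]([CH:1]=[CH2:6])=[CH2:4].C[C:7]#[C:2]C#N`

A sceptic asks first what has been changed at all. One position varies: the group on C9. Five groups are tried there: bromo, 4-fluorophenyl, cyclopropyl, trifluoromethyl and fluoro. Apart from that group, every member is the same reaction, and a claim like that needs a drawing to check it against. The bromo member, with its reacting atoms labelled, runs `Br[C:9]([CH:1]=[CH2:6])=[CH2:4].C[C:7]#[C:2]C#N>>C[C:7]1=[C:2](C#N)[CH2:4][C:9](Br)=[CH:1][CH2:6]1`.

What does this drawing commit us to? Two bonds form, C6-C7 and C4-C2, and in every member the reacting atoms C4, C9, C1, C6, C7 and C2 make up a ring of six atoms at the transition state. Inside that ring the drawn bonds shift as well. C1-C9, single in the diene, rises to a double bond. C6-C1 drops to a single bond, and C9-C4 drops to a single bond. C7-C2 is drawn triple in the alkyne and double in the product.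

One partner serves all five members: `C[C:7]#[C:2]C#N`, with a methyl group on C7 and the cyano group on C2. The diene comes in five forms, in the order of the groups named above: `C=CC(=C)Br`, `C=CC(=C)c1ccc(F)cc1`, `C=CC(=C)C1CC1`, `C=CC(=C)C(F)(F)F` and `C=CC(=C)F`.

Where does the varied group sit relative to the reacting atoms? C9 is an inner carbon of the diene, bonded to C1 and to C4. C9 takes up neither new bond. Its neighbour C4 takes up the bond to C2, and C6, at the other end of the diene, takes up the bond to C7. The group itself stands outside the ring of six, attached to one of its members, and in the product it still sits on C9, now a carbon of the ring double bond.

How do the members sort as drawn? By the atom through which the group is attached. Two members carry a halogen there, the bromo and the fluoro; three carry carbon. Of those three, the 4-fluorophenyl group is attached through a carbon of a benzene ring, the cyclopropyl group through a carbon of a three-membered ring, and the trifluoromethyl group through a carbon that bears three fluorine atoms. That sorting is all a drawing supplies. It gives no height for any barrier, and what has to be known next is how high the climb is for each group.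

A height needs a zero and a method: unless something else is named, barriers are counted from the separated molecules and given in electronic energy, in the gas phase, at ωB97M-V/def2-TZVP//B3LYP-D3(BJ)/def2-SVP. Do the bromo and 4-fluorophenyl members, which stand in different groups of the sorting, come apart? In the calculation, the barrier in electronic energy above the separated molecules at ωB97M-V/def2-TZVP//B3LYP-D3(BJ)/def2-SVP in the gas phase for the 4-fluorophenyl member, 20.9 kcal/mol, is lower than that for the bromo member, 23.3 kcal/mol. And what of two members that are both attached through carbon, the cyclopropyl and the trifluoromethyl? For that pair, the barrier in electronic energy above the separated molecules at ωB97M-V/def2-TZVP//B3LYP-D3(BJ)/def2-SVP in the gas phase for the cyclopropyl member, 22.0 kcal/mol, and that for the trifluoromethyl member, 21.7 kcal/mol, are about the same. One member remains to be placed, the fluoro one: the highest barrier in electronic energy above the separated molecules at ωB97M-V/def2-TZVP//B3LYP-D3(BJ)/def2-SVP in the gas phase in the series is 24.6 kcal/mol, for the fluoro member. How wide is the whole spread? The five barriers cover a range of 3.7 kcal/mol between the lowest and the highest value of the barrier in electronic energy above the separated molecules at ωB97M-V/def2-TZVP//B3LYP-D3(BJ)/def2-SVP in the gas phase in the series.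

A barrier is a single number for a whole structure, and a sceptic wants to look at the structure too. For the bonds a definition comes along: by bond order is meant the Wiberg bond order in the IAO basis, at B3LYP-D3(BJ)/def2-SVP. Where on the path do these saddle points stand? The transition state is early in all five members. How far, in figures, have the new bonds come? Take the 4-fluorophenyl member: C6-C7 has covered 30% of the way to its product bond order at the transition state of the 4-fluorophenyl member, and C4-C2 has covered 25% of the way to its product bond order. Now the fluoro member: C6-C7 has covered 33% of the way to its product bond order at the transition state of the fluoro member, and C4-C2 has covered 24% of the way to its product bond order.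

What about a distance, read directly from the geometry? Look at C4-C2, the new bond that reaches the carbon bearing the cyano group. The optimised structures have C4-C2 at 2.36 Å at the transition state of the 4-fluorophenyl member, C4-C2 at 2.39 Å at the transition state of the cyclopropyl member and C4-C2 at 2.39 Å at the transition state of the bromo member. The remaining two members have C4-C2 at 2.38 Å at the transition state of the trifluoromethyl member and C4-C2 at 2.42 Å at the transition state of the fluoro member.

How evenly do the two new bonds change in each member? The calculation assigns a synchronicity of 0.89 at the transition state of the 4-fluorophenyl member and a synchronicity of 0.84 at the transition state of the fluoro member. The remaining three members carry a synchronicity of 0.87 at the transition state of the trifluoromethyl member, a synchronicity of 0.87 at the transition state of the cyclopropyl member and a synchronicity of 0.87 at the transition state of the bromo member.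

One quantity is left to ask about, and it leaves the saddle point aside and looks at the two ends of the reaction. Now the reaction energies. In rising order of the reaction energy in electronic energy between the separate, relaxed molecules of the two sides at ωB97M-V/def2-TZVP//B3LYP-D3(BJ)/def2-SVP in the gas phase: the trifluoromethyl member, -66.7 kcal/mol; the cyclopropyl member, -65.4 kcal/mol, and the 4-fluorophenyl member, -65.3 kcal/mol, and the bromo member, -65.1 kcal/mol, about the same; the fluoro member, -63.9 kcal/mol. Does the reaction energy go along with the barrier here? Among the five members, in every pair that differs in both, the lower barrier in electronic energy above the separated molecules at ωB97M-V/def2-TZVP//B3LYP-D3(BJ)/def2-SVP in the gas phase goes with the lower reaction energy between the separate, relaxed molecules of the two sides; in three further pairs the barrier differs though the reaction energy does not.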